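In `C/[CH:7]=[CH:6]/[CH2:8][O:4]/[CH:5]=[CH:1]\c1ccccn1` the oxygen O4 links a three-atom arm and a two-atom arm. On one side stands the methylene C8, joined to the alkene C6-C7, and C7 carries a methyl group. On the other side stands the vinyl carbon C5, doubly bonded to C1, and C1 carries a pyridyl ring attached next to its nitrogen.

What must change to reach `C[C@H:7]([CH:6]=[CH2:8])[C@H:1](c1ccccn1)[CH:5]=[O:4]`? There C1 is joined to C7, so C1-C7 forms, and O4 is cut off from C8, so O4-C8 breaks. C5-O4 rises to a double bond and makes the aldehyde; C8-C6 rises to a double bond and makes the terminal vinyl group. C1-C5 drops to a single bond, and C6-C7 drops to a single bond. C1 and C7 both end as stereocentres, one with the pyridyl ring and one with the methyl group.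

What shape does the saddle point take? The reacting atoms form a ring of six atoms there, and the calculation finds it as a boat. The saddle point and the minima on both sides were optimised at B3LYP-D3(BJ)/def2-SVP in the gas phase.

How high is the barrier, and how does the number depend on the level named with it? A convention comes ahead of any energy: what follows is electronic energy at B3LYP-D3(BJ)/def2-SVP in the gas phase wherever nothing else is named, with each barrier counted from the reactant at its lowest located minimum.

What does the dispersion term do within the geometry's own level? Here at B3LYP-D3(BJ)/def2-SVP, in electronic energy, the D3(BJ) dispersion term lowers the barrier, counted from the reactant at its lowest located minimum, by 6.1 kcal/mol.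

What does each other level do to the barrier? Taking the next dispersion-corrected level on the same basis set, set against B3LYP-D3(BJ)/def2-SVP, PBE0-D3(BJ)/def2-SVP//B3LYP-D3(BJ)/def2-SVP raises the barrier, counted from the reactant at its lowest located minimum, by 4.4 kcal/mol, both in electronic energy in the gas phase. Next in the list of levels, set against B3LYP-D3(BJ)/def2-SVP, M06-2X/6-31G(d)//B3LYP-D3(BJ)/def2-SVP raises the barrier, counted from the reactant at its lowest located minimum, by 8.5 kcal/mol, both in electronic energy in the gas phase. For the remaining level, set against B3LYP-D3(BJ)/def2-SVP, ωB97X-D/6-311+G(d,p)//B3LYP-D3(BJ)/def2-SVP raises the barrier, counted from the reactant at its lowest located minimum, by 5.1 kcal/mol, both in electronic energy in the gas phase.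

Which barriers stand behind these shifts? As computed, keeping the structures of the saddle point and of the minima on both sides as B3LYP-D3(BJ)/def2-SVP gave them, the barrier in electronic energy above the reactant at its lowest located minimum in the gas phase is 26.0 kcal/mol at B3LYP-D3(BJ)/def2-SVP, 32.0 kcal/mol at B3LYP/def2-SVP, 34.4 kcal/mol at M06-2X/6-31G(d), 30.4 kcal/mol at PBE0-D3(BJ)/def2-SVP and 31.0 kcal/mol at ωB97X-D/6-311+G(d,p).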